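The forecaster could see two drawn structures and the list of bonds that change. It could see neither a geometry nor an energy nor any bond order. The reactant is `CCO[c:6]1[cH:2][cH:9][c:3]([O:11][CH2:1][CH:10]=[CH2:5])[cH:8][cH:7]1`, a six-membered carbon ring that carries an allyl ether at C3 and an ethoxy group at C6. The product is `CCO[C:6]1=[CH:2][C@@H:9]([CH2:5][CH:10]=[CH2:1])[C:3](=[O:11])[CH:8]=[CH:7]1`.

What do the drawings alone say? O11-C1 breaks, and the allyl group is handed over to the ring, where C9-C5 forms. C9 is the ring neighbour of C3. In the product C3 carries a carbonyl oxygen, O11, and C9 carries one hydrogen and the allyl group. Inside the allyl group the double bond moves: C10-C5 drops to a single bond and C1-C10 rises to a double bond. The atoms C3, O11, C1, C10, C5 and C9 are linked in a closed loop once both partial bonds are counted.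

How would the two partial bonds look at the saddle point? The forecaster reasoned that the shift would run through a chair-like ring of six atoms. It expected both partial bonds to be long against normal single bonds. It guessed that the breaking carbon-oxygen bond would be the shorter of the two.

Where on the path would the saddle point lie? The forecaster thought that the loss of the ring's delocalised bonding should push the transition state toward the product side. Its committed guess was that the position would be central.

How high would the barrier be? The forecaster assumed that the ethoxy group would feed electron density into the ring, and it expected this to bring the barrier down slightly against the parent ether without that group. It reasoned that gas-phase barriers of simple relatives should set the scale for its value.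

Now the geometry. The shape found at the saddle point is a chair, with six of the labelled atoms in the ring. For the new carbon-carbon contact the optimised structure has a C9-C5 distance of 2.22 Å at the transition state; the forecast of 2.20 Å for C9-C5 came out 0.02 Å too short, which counts as a hit. At the end of the path this contact has become a C9-C5 distance of 1.56 Å at the product end of the path.

The ether bond comes next. It starts with an O11-C1 distance of 1.42 Å at the reactant end of the path. At the saddle point the structure shows an O11-C1 distance of 2.13 Å at the transition state. On this length, the forecast of 2.00 Å for O11-C1 came out 0.13 Å too short, which counts as a hit.

How far have the two bonds come? A word on the measures is needed here: the charges are IAO charges and the bond orders are of Wiberg's kind, in the IAO basis, at B3LYP-D3(BJ)/def2-SVP. By these measures C9-C5 has made 38% of its change in bond order at the transition state, and O11-C1 has made 69% of its change in bond order. Averaged, the two forming and breaking bonds have made 54% of their change in bond order on average. Concerning the place of the saddle point on the path, the blind forecast that the transition state would be central holds: the saddle point is central.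

What does the oxygen do meanwhile? O11 carries a charge of -0.34 e on O11 at the reactant end of the path and a charge of -0.45 e on O11 at the transition state. Its bond to the ring shows a C3-O11 bond order of 1.45.

What remains is the height of the barrier. For the energies, the level is ωB97M-V/def2-TZVP//B3LYP-D3(BJ)/def2-SVP in the gas phase and the energies are given in enthalpy, unless something else is named; a barrier is counted from the reactant at its lowest located minimum. The geometry's own method yields a 30.3 kcal/mol barrier in enthalpy above the reactant at its lowest located minimum at B3LYP-D3(BJ)/def2-SVP in the gas phase. The step as a whole comes with a reaction energy of 4.9 kcal/mol in enthalpy between the separate, relaxed molecules of the two sides at ωB97M-V/def2-TZVP//B3LYP-D3(BJ)/def2-SVP in the gas phase. The climb itself comes out as a 36.2 kcal/mol barrier in enthalpy above the reactant at its lowest located minimum at ωB97M-V/def2-TZVP//B3LYP-D3(BJ)/def2-SVP in the gas phase. The blind forecast of 31.5 kcal/mol for the barrier in enthalpy above the reactant at its lowest located minimum at ωB97M-V/def2-TZVP//B3LYP-D3(BJ)/def2-SVP in the gas phase came out 4.7 kcal/mol too low.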